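Take the step `C/[CH:2]=[CH:6]\N[NH:5][CH:7]=O>>C[CH:2]([CH:7]=O)[CH:6]1N[NH:5]1`: two bonds have to be made and one broken, so C7-C2 forms, N5-C6 forms and N5-C7 breaks. What else changes? C6-C2 drops to a single bond.

Read the structures through with me. On the left you have an open chain: a methyl group on C2, the double bond between C2 and C6, an unlabelled nitrogen, then N5, and on N5 the carbon C7 with its doubly bonded oxygen. On the right, C7 and its oxygen are bonded to C2, and C6, the unlabelled nitrogen and N5 make a three-membered ring. At the saddle point the reacting atoms form a ring of four atoms: C2, C6, N5 and C7.

Where do the structures come from? The saddle point and the minima on both sides were optimised at B3LYP-D3(BJ)/def2-SVP, in the gas phase. Every other level you meet today is a single point on those structures.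

So here are your open questions. How high is the barrier at the level of the geometry? What does the reaction energy come to there? And how far does each number differ at the other levels?

Unless something else is named, an energy here is an electronic energy at B3LYP-D3(BJ)/def2-SVP in the gas phase, and a barrier is counted from the minimum at the reactant end of the path. For this step the calculation gives a barrier in electronic energy above the minimum at the reactant end of the path at B3LYP-D3(BJ)/def2-SVP in the gas phase that comes to 74.5 kcal/mol. And the product end of the path? There you find a reaction energy of 25.2 kcal/mol in electronic energy between the minima at the two ends of the path at B3LYP-D3(BJ)/def2-SVP in the gas phase.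

Now the other levels, one after another, in the order of their names.

What does the first of these make of the barrier? On those geometries you find a barrier in electronic energy above the minimum at the reactant end of the path at B3LYP/def2-SVP//B3LYP-D3(BJ)/def2-SVP in the gas phase that comes to 76.1 kcal/mol. And the reaction energy? You get a reaction energy of 26.7 kcal/mol in electronic energy between the minima at the two ends of the path at B3LYP/def2-SVP//B3LYP-D3(BJ)/def2-SVP in the gas phase. What is the shift in the barrier? In electronic energy in the gas phase, the change from B3LYP-D3(BJ)/def2-SVP to B3LYP/def2-SVP//B3LYP-D3(BJ)/def2-SVP raises the barrier, counted from the minimum at the reactant end of the path, by 1.6 kcal/mol.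

Turn to the next level. For this step you now read a barrier in electronic energy above the minimum at the reactant end of the path at M06-2X/def2-TZVP//B3LYP-D3(BJ)/def2-SVP in the gas phase that comes to 71.2 kcal/mol. The two ends of the path are separated by a reaction energy of 17.4 kcal/mol in electronic energy between the minima at the two ends of the path at M06-2X/def2-TZVP//B3LYP-D3(BJ)/def2-SVP in the gas phase. And the shift? In electronic energy in the gas phase, the change from B3LYP-D3(BJ)/def2-SVP to M06-2X/def2-TZVP//B3LYP-D3(BJ)/def2-SVP lowers the barrier, counted from the minimum at the reactant end of the path, by 3.3 kcal/mol.

One level remains. What is the barrier now? On the same geometries you arrive at a barrier in electronic energy above the minimum at the reactant end of the path at ωB97M-V/def2-TZVP//B3LYP-D3(BJ)/def2-SVP in the gas phase that comes to 70.5 kcal/mol. For the product end you have a reaction energy of 17.7 kcal/mol in electronic energy between the minima at the two ends of the path at ωB97M-V/def2-TZVP//B3LYP-D3(BJ)/def2-SVP in the gas phase. And the last shift? In electronic energy in the gas phase, the change from B3LYP-D3(BJ)/def2-SVP to ωB97M-V/def2-TZVP//B3LYP-D3(BJ)/def2-SVP lowers the barrier, counted from the minimum at the reactant end of the path, by 4.0 kcal/mol.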